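`[Pd:2](<-[C:1]1N(c2c(cccc2C)C)C=CN1c1c(C)cccc1C)([Br:3])[C@H:6]([CH2:5]c1ccccc1Sc1c(nc2c(n1)cccc2)C(Cl)(Cl)Cl)C(=O)OC>>[PdH:2]<-1([Br:3])(<-[C:1]2N(c3c(cccc3C)C)C=CN2c2c(cccc2C)C)<-[CH:6](=[CH:5]1c1c(Sc2c(C(Cl)(Cl)Cl)nc3c(cccc3)n2)cccc1)C(OC)=O` Start at the far end of the drawing, on the benzene half of the quinoxaline, and walk across to its pyrazine half. One ring carbon there carries a trichloromethyl group, and its neighbour carries a sulfur bridge. The bridge leads to a benzene ring, and the ring carbon next door holds C5, a methylene carbon bearing H5 and one other hydrogen. C5 is bonded to C6, C6 carries a methyl ester, and C6 is bonded to the metal.

Both geometries and energies were produced by the neural network potential OrbMol v2. In the starting complex Pd2 holds a dixylyl imidazolylidene carbene and bromide. The step is the loss of a beta hydrogen from a palladium alkyl to the metal. As drawn, Pd2-H5 forms, and C5-H5 breaks; C5 joins Pd2 as part of the bound alkene. The ester stays on C6 and the aryl ring stays on C5 through the whole step, and C5 keeps its other hydrogen.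

The drawing leaves some questions open. Does the metal already touch H5 before the step? The drawing leaves it out, but at the start H5 and C5 are already held by Pd2, an agostic contact. Which groups stand across the metal from one another at each end? At the start C6 stands across Pd2 from C1, at the end the former H5 from Br3, and no rearranged form was examined. How do the ester and the aryl ring lie about the new carbon-carbon double bond? The bound alkene ends with its two groups on opposite sides of the double bond.

Now the shape at the three points, following the hydrogen first. C5-H5 passes from 1.23 Å before the step to 1.65 Å in the transition structure. At the transition state Pd2-H5 is 1.56 Å, after the step 1.53 Å. Then come the carbons of the future alkene. Pd2-C5 goes from 2.27 Å before the step to 2.23 Å in the transition structure. At the transition state Pd2-C6 comes to 2.13 Å; it is 2.04 Å before the step and 2.23 Å after the step. C6-C5 runs from 1.48 Å through 1.41 Å at the saddle point to 1.37 Å. Last come the carbene carbon and the bromide, which stay on the metal throughout. At the saddle point Pd2-C1 reads 2.03 Å; it is 2.06 Å before the step and 1.99 Å after the step. Before the step Pd2-Br3 is 2.44 Å, at the transition state 2.49 Å, after the step 2.56 Å.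

That settles the geometry, and the energies are next. OrbMol v2 aims to copy ωB97M-V/def2-TZVPD, and a small network trained at this level on like steps corrected the electronic energies. Keep the reference point in mind when reading them. The measure is gas-phase electronic energy, from the starting form. The step crosses a saddle point 1.7 kcal/mol above the start. The barrier rests on one starting conformer. The step ends 3.2 kcal/mol below its start. One barrier of the step, forward or back, is near the error of the method. Zero-point energy is not part of the electronic energies, and a hydrogen moves in this step.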